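Student: When the azide adds to acrylamide, how do the two new bonds of the ring get made?

Tutor: The pointed form of your question is this: how far has each of the two new bonds come at the top of the barrier, and how high is that top? Start with the drawing, `Clc1ccc([N:6]=[N+:9]=[N-:5])cc1.NC(=O)[CH:4]=[CH2:7]>>NC(=O)[C@H:4]1[N:5]=[N:9][N:6](c2ccc(Cl)cc2)[CH2:7]1`. To have names, partner A is `[N-:5]=[N+:9]=[N:6]c1ccc(Cl)cc1`, which bears N5, N6 and N9, and partner B is `[CH2:7]=[CH:4]C(N)=O`, which bears C4 and C7. In partner A the three nitrogens stand in a row, with N9 in the middle; N6 carries the chlorophenyl ring and N5 is the free end. In partner B the methylene end is C7, and C4 carries the amide group.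

The product is a five-membered ring. To close it, N6-C7 forms and N5-C4 forms. C7-C4 drops to a single bond, and N6-N9 drops to a single bond as well. N5-N9 stays a multiple bond in the drawing, so I leave that one to its computed value below. At the saddle point the reacting atoms lie in a ring of five atoms, with the amide carbonyl group s-cis to the reacting C7-C4 double bond.

How close have the ends come there? In the optimised structure N6-C7 at the transition state, 2.09 Å, is shorter than N5-C4, 2.21 Å. For scale, the finished ring has an N6-C7 distance of 1.46 Å at the product end of the path and an N5-C4 distance of 1.48 Å.

Does that gap in length show up in the bonding? A word on terms: by bond order is meant the Wiberg bond order in the IAO basis, by charge the IAO charge, at B3LYP-D3(BJ)/def2-SVP. On that measure the bond order of N6-C7 at the transition state, 0.35, and that of N5-C4, 0.32, are about the same, and N6-C7 and N5-C4 are about equally far along at the transition state. What of the old multiple bonds? The same structure shows a bond order of 1.52 for C7-C4 at the transition state, a bond order of 1.40 for N6-N9 and a bond order of 2.11 for N5-N9. Where between the two ends does this point lie? By the calculation, the two forming bonds have made 35% of their change in bond order on average, and the transition state is early. As for the course of the whole event, the path has a single stage.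

Now the energies, and a convention for them: what follows is electronic energy at ωB97M-V/def2-TZVP on geometries from B3LYP-D3(BJ)/def2-SVP in the gas phase wherever nothing else is named, with each barrier counted from the complex of the two partners. What does it cost to bend each partner into this shape? Here the electronic distortion energy of partner B at B3LYP-D3(BJ)/def2-SVP in the gas phase, 5.7 kcal/mol, is smaller than that of partner A, 19.9 kcal/mol. The climb itself comes out as a barrier of 22.1 kcal/mol in electronic energy above the complex of the two partners at ωB97M-V/def2-TZVP//B3LYP-D3(BJ)/def2-SVP in the gas phase. And where does the step end? The calculation gives a reaction energy in electronic energy between the minima at the two ends of the path at ωB97M-V/def2-TZVP//B3LYP-D3(BJ)/def2-SVP in the gas phase that comes to -27.0 kcal/mol.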